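Which groups sit on or next to the reacting atoms of `COC(=O)C[N+:2](=[CH2:9])[O-:5].C1[CH:7]=[CH:4]1>>COC(=O)C[N:2]1[CH2:9][C@H:7]2C[C@H:4]2[O:5]1`? In the nitrone `[CH2:9]=[N+:2]([O-:5])CC(=O)OC`, N2 carries a formal positive charge and three substituents: the methylene end C9, joined by a double bond; O5, which holds a formal negative charge; and a methylene carbon that links N2 to a methyl ester group. In the partner `[CH:4]1=[CH:7]C1`, C7 and C4 are the two alkene carbons of a three-membered ring. Each bears one hydrogen, and the third ring atom, a methylene carbon, is bonded to both. The step drawn here, read from left to right, is a 1,3-dipolar cycloaddition of a nitrone to an alkene.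

Which bonds change between the labelled atoms? Two bonds form: C9-C7 joins the methylene end of the nitrone to one alkene carbon, and O5-C4 joins the oxygen to the other. C9-N2 drops to a single bond, and C7-C4 drops to a single bond as well.

What stands at the ends of the new bonds? C9 carries two hydrogens and N2. As drawn, C7 and C4 carry the same groups. The ester group stands on neither of the atoms that take a new bond.

What is new in the product `COC(=O)C[N:2]1[CH2:9][C@H:7]2C[C@H:4]2[O:5]1`? A five-membered ring holds N2, C9, C7, C4 and O5, and it shares C7-C4 with the three-membered ring. N2 and O5 no longer carry formal charges, and N2 still bears the ester side chain. C7 and C4 each keep one hydrogen and are now stereocentres.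

Which transition state is at issue? It is the endo one, and at this saddle point the reacting atoms form a ring of five atoms.

Gas phase, electronic energies, barriers from the complex of the two partners; the geometries come from B3LYP-D3(BJ)/def2-SVP. The two molecules first bind to a complex that lies 5.3 kcal/mol below them at B3LYP-D3(BJ)/def2-SVP; from the separated molecules the saddle point stands at 0.9 kcal/mol: the barriers here count from the complex, where the climb starts. The depth of the complex is no sharp number here: in a double-zeta basis close partners borrow each other's basis functions, and that lowers both the complex and the transition state by a few kcal/mol against the separated molecules.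

The barrier of this step: 6.2 kcal/mol at B3LYP-D3(BJ)/def2-SVP; 8.0 kcal/mol at B3LYP-D3(BJ)/def2-TZVP; the move, +1.8 kcal/mol. Among the 386 steps of its class computed alike the median move is +2.5 kcal/mol; between +1.7 kcal/mol and +3.1 kcal/mol lie eight of ten: this step lies inside that span. For a next step of this class computed alike: add the class's median to the barrier at B3LYP-D3(BJ)/def2-SVP and allow for 0.8 kcal/mol: in eight of ten or more of these steps the sum lay that near the barrier at B3LYP-D3(BJ)/def2-TZVP. This step's own sum, 8.7 kcal/mol, misses its barrier at B3LYP-D3(BJ)/def2-TZVP by 0.7 kcal/mol: within the allowance; with nothing added the two barriers lie 1.8 kcal/mol apart; this step is itself among the 386 steps counted.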